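`Cl/[CH:3]=[CH:2]/[CH:1]=[CH2:8].Clc1ccccc1[CH:7]=[O:6]`

Start with what hangs on the reacting atoms. On one side is a four-carbon chain with a chlorine on C3 at one end and a bare methylene, C8, at the other. On the other side, the aldehyde carbon C7 is double-bonded to O6 and carries an aryl ring with a chlorine next to the point of attachment. The reaction as drawn is `Cl/[CH:3]=[CH:2]/[CH:1]=[CH2:8].Clc1ccccc1[CH:7]=[O:6]>>Clc1ccccc1[C@@H:7]1[CH2:8][CH:1]=[CH:2][C@H:3](Cl)[O:6]1`.

As drawn, from left to right, this step is a hetero-Diels-Alder reaction of a diene with a heterodienophile.

Two new bonds form, C8-C7 and C3-O6, and they close a six-membered ring. In the drawn product, C1-C2 rises to a double bond, while C2-C3, C8-C1 and C7-O6 each drop to a single bond.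

How hard should that be? The forecaster reasoned that the chlorine on C3 would hold the diene back a little. It also expected that chlorine to stand in the way where the new bond to oxygen must close. The forecaster thought the ring chlorine would make C7 somewhat more electrophilic. It reasoned that an aldehyde with no Lewis acid would still be a weak partner. For the overall energy, the forecaster reasoned that trading two pi bonds for two sigma bonds would release energy, but that the strong carbon-oxygen pi bond would take part of it back. It expected the substituted new ring and the lost conjugation of the diene chlorine to cost a further share.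

Now for real figures: here the level is ωB97M-V/def2-TZVP//B3LYP-D3(BJ)/def2-SVP in the gas phase, energies are told in electronic energy and a barrier is measured from the separated molecules, save where something else is named. The calculation finds a barrier of 21.8 kcal/mol above the separated molecules, in electronic energy at ωB97M-V/def2-TZVP//B3LYP-D3(BJ)/def2-SVP in the gas phase. The blind forecast of 27.0 kcal/mol for the barrier in electronic energy above the separated molecules at ωB97M-V/def2-TZVP//B3LYP-D3(BJ)/def2-SVP in the gas phase lies 5.2 kcal/mol over the calculated value.

The same saddle point carries other numbers under other methods. Keeping the structures of the saddle point and of the minima on both sides as B3LYP-D3(BJ)/def2-SVP gave them, the barrier in electronic energy above the separated molecules in the gas phase is 17.1 kcal/mol at B3LYP-D3(BJ)/def2-SVP, 17.3 kcal/mol at B3LYP-D3(BJ)/6-31G(d), 19.9 kcal/mol at M06-2X/6-311+G(d,p), 14.5 kcal/mol at PBE0-D3(BJ)/def2-SVP and 21.8 kcal/mol at ωB97M-V/def2-TZVP. Each swap can also be set against the method that made the geometries. First, in electronic energy in the gas phase, the change from B3LYP-D3(BJ)/def2-SVP to B3LYP-D3(BJ)/6-31G(d)//B3LYP-D3(BJ)/def2-SVP moves the barrier, counted from the separated molecules, by 0.2 kcal/mol: the two values count as about the same. Next, in electronic energy in the gas phase, the change from B3LYP-D3(BJ)/def2-SVP to M06-2X/6-311+G(d,p)//B3LYP-D3(BJ)/def2-SVP raises the barrier, counted from the separated molecules, by 2.8 kcal/mol. Then, in electronic energy in the gas phase, the change from B3LYP-D3(BJ)/def2-SVP to PBE0-D3(BJ)/def2-SVP//B3LYP-D3(BJ)/def2-SVP lowers the barrier, counted from the separated molecules, by 2.6 kcal/mol.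

That leaves the finished ring. On the energy of the whole step, the blind forecast of -15.0 kcal/mol for the reaction energy in electronic energy between the separate, relaxed molecules of the two sides at ωB97M-V/def2-TZVP//B3LYP-D3(BJ)/def2-SVP in the gas phase lies 11.6 kcal/mol over the calculated value. The calculation reaches a reaction energy that comes to -26.6 kcal/mol between the separate, relaxed molecules of the two sides, in electronic energy at ωB97M-V/def2-TZVP//B3LYP-D3(BJ)/def2-SVP in the gas phase. The path shows a reaction energy that comes to -20.4 kcal/mol between the minima at the two ends of the path, in electronic energy at ωB97M-V/def2-TZVP//B3LYP-D3(BJ)/def2-SVP in the gas phase. The same path also carries a reaction energy that comes to -18.3 kcal/mol between the minima at the two ends of the path, in electronic energy at B3LYP-D3(BJ)/def2-SVP in the gas phase.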